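How does this step run, and how high is its barrier: `C[C:4](=O)[OH:5].[H]/[N:6]=[CH:2]\O>>C[C:4](=O)[CH:2](O)[NH:6][OH:5]`?

Begin with what the drawing offers. In `C[C:4](=O)[OH:5]`, C4 carries a methyl group and a doubly bonded oxygen, and a single bond joins it to O5, a hydroxyl oxygen. In `[H]/[N:6]=[CH:2]\O`, C2 carries a hydroxyl group and a hydrogen, and a double bond joins it to N6, which carries a hydrogen of its own. In `C[C:4](=O)[CH:2](O)[NH:6][OH:5]`, C4 sits on C2, O5 sits on N6, and C2 keeps its hydroxyl group. The labels give the bookkeeping: C4-C2 forms, O5-N6 forms, C4-O5 breaks and C2-N6 drops to a single bond. At the transition state the reacting atoms form a ring of four atoms.

From the structures, the forecaster reasoned that a four-center addition of this kind would be thermally very unfavorable. It reasoned that the acyl carbon-oxygen bond would be strong, and that the two partners would be poorly matched in polarity. The forecaster reasoned that C4-C2 would change before C4-O5. It reasoned that O5 would swing over to N6 only once the carbon-carbon bond was substantially made. The forecaster concluded that the transition state should be late, and that the path should run in two stages, carbon-carbon formation and then oxygen transfer.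

Now to the calculation. Barriers are counted from the complex of the two partners; unless something else is named they are given in electronic energy, in the gas phase, at B3LYP-D3(BJ)/def2-SVP. By bond order is meant the Wiberg bond order in the IAO basis.

Where does the transition state lie? The transition state comes at 51% of the stretch of the path in which the bonds change. The bonds to read at that point are C4-C2, O5-N6 and C4-O5, and 51% into the stretch of the path in which the bonds change, the electronic energy at B3LYP-D3(BJ)/def2-SVP in the gas phase stands at 91.5 kcal/mol above the complex of the two partners; C4-C2 is 1.78 Å long (bond order 0.57), O5-N6 is 1.93 Å long (0.45), C4-O5 is 1.73 Å long (0.55).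

How high is that summit? The climb comes out as a 91.5 kcal/mol barrier in electronic energy above the complex of the two partners at B3LYP-D3(BJ)/def2-SVP in the gas phase. Beside it stands a 95.4 kcal/mol barrier in electronic energy above the complex of the two partners at ωB97M-V/def2-TZVP//B3LYP-D3(BJ)/def2-SVP in the gas phase. For the height of the saddle, the blind forecast of 55.0 kcal/mol for the barrier in electronic energy above the complex of the two partners at B3LYP-D3(BJ)/def2-SVP in the gas phase was 36.5 kcal/mol too low.

How far have the bonds come at this saddle? The blind forecast that the transition state would be late does not hold: judged by how far the bond changes have come, the transition state is central. For the three bonds taken singly, C4-C2 reaches half of its change at 44% of the stretch of the path in which the bonds change, C4-O5 reaches half of its change at 50% of that stretch and O5-N6 reaches half of its change at 53% of that stretch. At the saddle itself, at the transition state, O5-N6 is less advanced than C4-C2. As for the sequence of C4-C2 and C4-O5, the blind forecast that C4-C2 would change before C4-O5 along the path has the numbers leaning in its favor: they put C4-C2 ahead, though not by enough on every measure for a firm call. Now the shape of the profile: the forecast that the path would run in two stages does not hold: the path has a single stage.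

Then the bonds to read are C4-O5 and O5-N6 once more, and 98% into the stretch of the path in which the bonds change, the electronic energy at B3LYP-D3(BJ)/def2-SVP in the gas phase stands at 57.2 kcal/mol above the complex of the two partners; C4-C2 is 1.56 Å long (bond order 0.89), O5-N6 is 1.51 Å long (0.95), C4-O5 is 2.07 Å long (0.12).

At 98% of that stretch the path is not yet at its end: the energy there lies 12.9 kcal/mol above the minimum at the product end of the path. The calculation gives a reaction energy of 44.3 kcal/mol in electronic energy between the minima at the two ends of the path at B3LYP-D3(BJ)/def2-SVP in the gas phase.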